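Student: In `C[NH:3][CH2:8][N:7](C)[CH3:4]>>C[N:7]=[CH2:8].C[NH:3][CH3:4]`, which bonds have to be made and which have to be broken?

Tutor: One bond has to be made, C4-N3, and two have to be broken, C4-N7 and C8-N3, and C8-N7 rises to a double bond. A carbon-nitrogen bond forms, two carbon-nitrogen bonds break and a carbon-nitrogen single bond becomes a double bond: this pattern the step shares with the other members of its class, steps that start from one molecule, all from a public data set, all recomputed at one level. In the steps of one class the same bonds change and the same ones share an atom; the members have at most 10 non-hydrogen atoms.

Start with the reactant, `C[NH:3][CH2:8][N:7](C)[CH3:4]`. It is one open-chain molecule with two amine nitrogens, and the methylene carbon C8 stands between them, bearing two hydrogens. N3 is a secondary amine nitrogen: it bears one hydrogen, a methyl group without a label, and C8. N7 is a tertiary amine nitrogen: it bears C8, the methyl carbon C4, and another methyl group without a label. C4 bears three hydrogens and is joined to N7 alone. Look at what this asks of C4: the methyl carbon exchanges one nitrogen partner for the other, N7 for N3. At the saddle point, N3, C8, N7 and C4 are the reacting atoms, and they form a ring of four atoms. One molecule gives two. The imine `C[N:7]=[CH2:8]` is new, with its carbon-nitrogen double bond: C8 is now a methylene end, and N7 bears one methyl group. The amine `C[NH:3][CH3:4]` is dimethylamine: N3 now bears C4, its other methyl group and its hydrogen.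

Measured from the minimum at the reactant end of the path, the two barriers share one level, B3LYP-D3(BJ)/def2-SVP, which also gave geometries and harmonic frequencies; the gas counts as ideal, 1 atm, 298.15 K; in this class one molecule passes through the saddle point. To reach a free energy of activation the electronic barrier is corrected for zero-point energy, for thermal enthalpy and, through minus the temperature times its change, for entropy. This step's barrier goes from 87.3 kcal/mol in electronic energy to 83.1 kcal/mol in free energy: by -4.2 kcal/mol. Taken alone the entropy term amounts to -0.8 kcal/mol; with one molecule, translation is kept and rotation nearly so, and what changes is vibration. -1.9 kcal/mol is the median correction over 156 of the class's steps, and -3.6 kcal/mol to -0.6 kcal/mol holds four in five of them; the step told here lies under that range. With only the electronic barrier of a further step in hand: take off 1.9 kcal/mol, keep 1.7 kcal/mol as margin; at least four of five counted steps lay inside. What the median correction gives here, 85.4 kcal/mol, misses the computed 83.1 kcal/mol by 2.3 kcal/mol: outside the margin.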